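Which bonds have to be made and broken in `CC[S@@:7](=O)[O:5][CH2:2][C:9]#[C:1]C1CC1>>CC[S@@:7](=O)(=[O:5])[C:1](C1CC1)=[C:9]=[CH2:2]`?

The step drawn here, read from left to right, is a [2,3] rearrangement of a propargyl sulfinate to an allenyl sulfone.

C1-S7 forms and C2-O5 breaks.

What is the reactant? It is an ester of a sulfinic acid. S7 carries an ethyl group, a doubly bonded oxygen and O5, and O5 is joined to the methylene carbon C2. C2 is bonded to C9, and C9 is joined by a triple bond to C1, which bears a cyclopropyl group.

What is the product? It is an allene with the sulfone on one end. S7 carries the ethyl group, two doubly bonded oxygens and C1. C1 bears the cyclopropyl group as well, and the chain of C1, C9 and C2 holds two double bonds and ends in the methylene carbon C2.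

What becomes of the bonds between these atoms? C9-C2 rises to a double bond, and O5-S7 rises to a double bond. C1-C9, a triple bond in the reactant, is a double bond in the product.

What shape do the reacting atoms take at the saddle point? They form a ring of five atoms.

The geometries are those optimised in the gas phase, and a solvent model enters by single-point energies on them; the level is B3LYP-D3(BJ)/def2-SVP throughout, and the kind of energy is electronic; the zero of every barrier is the reactant at its lowest located minimum.

This step's barrier stands at 34.0 kcal/mol in the gas phase and at 32.0 kcal/mol in a conductor-like polarizable continuum model of acetonitrile, a shift of -2.0 kcal/mol with the change of medium.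

With 79 steps of this class counted, a median shift of -1.9 kcal/mol is found, and a span of -3.1 kcal/mol to -1.3 kcal/mol for eight of ten; this step is one of the counted; it lies within that span.

Should a further step of the class come up, its barrier in the gas phase less 1.9 kcal/mol stands for the one in the conductor-like model of acetonitrile, in most cases within 1.2 kcal/mol (so far does the span reach from its median); such a margin leaves the continuum model's own error aside; with 1.2 kcal/mol of margin on 1.9 kcal/mol, eight cases of ten share the sign of the shift, while its size runs from -3.1 kcal/mol to -1.3 kcal/mol.

This step's barrier by the rule is 34.0 kcal/mol less 1.9 kcal/mol, which is 32.1 kcal/mol; the calculation in the conductor-like model of acetonitrile gives 32.0 kcal/mol, so that 0.1 kcal/mol lies between the two, inside the margin; with nothing taken off the gap would be 2.0 kcal/mol.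

How often such an estimate holds was counted on some computed cases of the class; for further cases it may hold less often.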